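`COC(=O)[C:8]1=[C:2](c2ccc(C#N)cc2)[CH2:7][N:6]=[N:1][CH2:3]1`

Start with what is on the ring. C8 carries the methyl ester group and C2 carries a phenyl ring with a cyano group at its far end. These two carbons share the one carbon-carbon double bond in the ring. Next to them sit two plain methylene carbons: C7 on C2 and C3 on C8. Each methylene is bonded to one nitrogen of the nitrogen-nitrogen double bond, C7 to N6 and C3 to N1. The molecule is a ring of six atoms.

The step as drawn is `COC(=O)[C:8]1=[C:2](c2ccc(C#N)cc2)[CH2:7][N:6]=[N:1][CH2:3]1>>COC(=O)[C:8]([C:2](c1ccc(C#N)cc1)=[CH2:7])=[CH2:3].[N:6]#[N:1]`.

Reading across the arrow, C7-N6 and C3-N1 break. C7-C2 rises to a double bond, C8-C3 rises to a double bond, and C2-C8 drops to a single bond. N1-N6 goes from the drawn double bond to the triple bond of the departing molecule.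

The step drawn here, read from left to right, is a retro-Diels-Alder loss of dinitrogen from a 3,6-dihydropyridazine to a diene.

A practical person wants one number for the climb, and here the questions begin. From which point on the energy surface is that climb counted? And how much does the number move when the geometries stay the same and another method supplies the energies?

For the figures that come next, energies are given in electronic energy at ωB97M-V/def2-TZVP//B3LYP-D3(BJ)/def2-SVP in the gas phase, unless something else is named, and a barrier is counted from the reactant at its lowest located minimum. The loss of dinitrogen from this ring costs a 12.7 kcal/mol barrier in electronic energy above the reactant at its lowest located minimum at ωB97M-V/def2-TZVP//B3LYP-D3(BJ)/def2-SVP in the gas phase.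

There is one molecule here and no partner to separate from, but two starting points are still on offer. One is the reactant at its lowest located minimum. The other is the minimum that sits at the reactant end of the path through the saddle point. That second starting point gives a 12.5 kcal/mol barrier in electronic energy above the minimum at the reactant end of the path at ωB97M-V/def2-TZVP//B3LYP-D3(BJ)/def2-SVP in the gas phase.

Now the method. The barrier in electronic energy above the reactant at its lowest located minimum in the gas phase, always with the saddle point and the minima on both sides as optimised at B3LYP-D3(BJ)/def2-SVP, comes to 10.2 kcal/mol at B3LYP-D3(BJ)/def2-SVP, 10.1 kcal/mol at B3LYP/6-31G(d), 11.7 kcal/mol at M06-2X/6-311+G(d,p), 13.6 kcal/mol at ωB97X-D/def2-TZVP and 12.7 kcal/mol at ωB97M-V/def2-TZVP.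

Each of these can be set against the level at which the geometries were optimised. In the first comparison, going from B3LYP-D3(BJ)/def2-SVP to B3LYP/6-31G(d)//B3LYP-D3(BJ)/def2-SVP, in electronic energy in the gas phase, moves the barrier, counted from the reactant at its lowest located minimum, by 0.1 kcal/mol, which counts as about the same. In the second, going from B3LYP-D3(BJ)/def2-SVP to M06-2X/6-311+G(d,p)//B3LYP-D3(BJ)/def2-SVP, in electronic energy in the gas phase, raises the barrier, counted from the reactant at its lowest located minimum, by 1.5 kcal/mol. In the third, going from B3LYP-D3(BJ)/def2-SVP to ωB97X-D/def2-TZVP//B3LYP-D3(BJ)/def2-SVP, in electronic energy in the gas phase, raises the barrier, counted from the reactant at its lowest located minimum, by 3.4 kcal/mol.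

Where does the step lead? The ring is gone, and what remains is the open diene `C=C(C(=C)c1ccc(C#N)cc1)C(=O)OC` beside `N#N`. The step ends at a reaction energy of -37.8 kcal/mol in electronic energy between the minima at the two ends of the path at ωB97M-V/def2-TZVP//B3LYP-D3(BJ)/def2-SVP in the gas phase. Beside it stands a reaction energy of -32.3 kcal/mol in electronic energy between the minima at the two ends of the path at B3LYP-D3(BJ)/def2-SVP in the gas phase.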